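Which bonds have to be made and which have to be broken in `C/[N:3]=[N+:2](\C)[N-:4]C.FC(F)(F)[C:6]#[CH:8]>>C[N:3]1[N:2](C)[N:4](C)[C:6](C(F)(F)F)=[CH:8]1`?

The step drawn here, read from left to right, is a 1,3-dipolar cycloaddition of an azimine to an alkyne.

Two bonds form, N3-C8 and N4-C6. Each joins a nitrogen of one molecule to a carbon of the other. No bond breaks as drawn, and every atom of both reactants is still present in the product. N3-N2 drops to a single bond, and C8-C6 drops from a triple to a double bond. N2-N4 is drawn as a single bond on both sides.

What does the azimine bring to the step? It is a chain of three nitrogens, N3, N2 and N4, and each of them carries one methyl group. N2, the middle atom, bears the formal positive charge and is tied to N3 by the double bond. N4 bears the formal negative charge and is tied to N2 by a single bond. The two ends of the chain, N3 and N4, are the atoms that take up the new bonds.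

What does the alkyne bring? Its triple bond joins C6 and C8. C6 carries the trifluoromethyl group and C8 carries one hydrogen. The two alkyne carbons therefore differ as drawn: the carbon with the trifluoromethyl group is joined to N4, and the carbon with the hydrogen is joined to N3.

What is new in the product? A ring of five atoms closes through N3-C8 and N4-C6. Its three adjacent nitrogens each bear a methyl group and no formal charge, and the ring double bond lies between the carbon with the trifluoromethyl group and the carbon with the hydrogen.

Geometries from B3LYP-D3(BJ)/def2-SVP; on them electronic energies in the gas phase, barriers from the separated molecules. Between M06-2X/def2-TZVP and ωB97M-V/def2-TZVP this step's barrier moves by +0.1 kcal/mol: from 19.1 kcal/mol to 19.2 kcal/mol. That move has a median of -0.9 kcal/mol in its class (255 steps computed alike) and runs from -1.7 kcal/mol to -0.2 kcal/mol in eight of ten: this step lies over the upper end of that span. What to allow for on a next step of this class computed alike: 0.8 kcal/mol around the barrier at M06-2X/def2-TZVP with the class's median added, as in eight of ten or more of these steps. Held against this step: the sum, 18.2 kcal/mol, lies 1.0 kcal/mol from the barrier at ωB97M-V/def2-TZVP, 19.2 kcal/mol: outside the allowance.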